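Notes to self, the two reactions as drawn, the (methoxycarbonyl)methyl member and then the 3-pyridyl member: `CC(=O)/[CH:8]=[N+:2](/C)[O-:5].COC(=O)CC[C:7]#[CH:1]>>COC(=O)CC[C:7]1=[CH:1][O:5][N:2](C)[C@@H:8]1C(C)=O` and `CC(=O)/[CH:8]=[N+:2](/C)[O-:5].c1cncc(C[C:7]#[CH:1])c1>>CC(=O)[C@@H:8]1[N:2](C)[O:5][CH:1]=[C:7]1Cc1cccnc1`.

The two reactions shown share their class: either one, taken from left to right as drawn, is a 1,3-dipolar cycloaddition of a nitrone to an alkyne.

Both members share the nitrone on the left-hand side: C8 bears an acetyl group and one hydrogen and is double-bonded to N2, and N2 carries a methyl group, a formal plus charge and O5 with a formal minus charge. The second molecule on each left-hand side is a terminal alkyne, with C1 as the hydrogen-bearing end, C7 as the inner end, and a methylene carbon on C7 in both members. The right-hand side of each reaction is one molecule, a five-membered ring running C7, C1, O5, N2, C8 and back to C7. Two bonds form, C8-C7 and O5-C1. C8-N2 drops to a single bond, C7-C1 is a triple bond on the left and a double bond on the right, and the formal charges on N2 and O5 are gone.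

The one changed group stands on that methylene carbon. In the (methoxycarbonyl)methyl member it is a second methylene carrying the methyl ester; in the 3-pyridyl member it is a pyridine ring, attached through a carbon with one ring atom between it and the ring nitrogen. On both sides the group stands one carbon away from C7, the alkyne carbon on the left and a ring carbon on the right.

Gas phase and electronic energy are common to the four reaction energies; either member's reaction energy is a difference between the separate, relaxed molecules of the two sides: right-hand side less left-hand side; lower means further towards the negative; at 1.0 kcal/mol or less apart, two reaction energies are too close to call; reactants and products keep the structures optimised at B3LYP-D3(BJ)/def2-SVP, at whichever level their energy is computed.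

The reaction energies at M06-2X/def2-TZVP are -47.8 kcal/mol (the (methoxycarbonyl)methyl member) and -49.3 kcal/mol (the 3-pyridyl member); the two differ by 1.5 kcal/mol, with the 3-pyridyl member the lower.

Taken at ωB97M-V/def2-TZVP, the reaction energy is -51.0 kcal/mol in the (methoxycarbonyl)methyl member's case and -52.3 kcal/mol in the 3-pyridyl member's; the 3-pyridyl member's reaction energy is the lower of the two, by 1.3 kcal/mol.

The difference, the 3-pyridyl member's reaction energy less the (methoxycarbonyl)methyl member's, is what a formal exchange would cost or give: the 3-pyridyl member's reaction forwards together with the (methoxycarbonyl)methyl member's backwards.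

Between M06-2X/def2-TZVP and ωB97M-V/def2-TZVP the shifts in reaction energy are -3.2 kcal/mol for the (methoxycarbonyl)methyl member, -3.0 kcal/mol for the 3-pyridyl member; that takes the difference from -1.5 kcal/mol to -1.3 kcal/mol: a change of 0.2 kcal/mol.

For 474 counted pairs from 451 reactions of the class, a pair's difference changes by a median of 0.3 kcal/mol, against 2.8 kcal/mol for a reaction energy alone, both as sizes; in eight pairs out of ten the change is 0.6 kcal/mol or less; ranking is possible at M06-2X/def2-TZVP for 319 pairs: at ωB97M-V/def2-TZVP the ranking comes out the same in 298, opposite in none, too close to call in 21; this pair was itself counted for the class.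

If a further pair from the class is to be judged, the difference at M06-2X/def2-TZVP is kept as the estimate at ωB97M-V/def2-TZVP, with 0.6 kcal/mol either way covering eight cases out of ten; the lower member stays the lower in 298 of 319 pairs that can be ranked; single reaction energies are shifted at least twice as much, 2.8 kcal/mol against 0.3 kcal/mol in the median; agreement between the two settings is counted; the accuracy of either level is a separate matter.

For this pair the rule is off by 0.2 kcal/mol, a miss within the 0.6 kcal/mol that covers eight pairs in ten; at M06-2X/def2-TZVP as at ωB97M-V/def2-TZVP, the lower reaction energy belongs to the 3-pyridyl member.

How often such an estimate holds was counted on some computed cases of the class; for further cases it may hold less often.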